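How high is the barrier for `FC(F)(F)[C:3]([CH:4]=[CH2:5])=[CH2:1].c1cc(C[CH:2]=[O:8])ccn1>>FC(F)(F)[C:3]1=[CH:4][CH2:5][C@H:2](Cc2ccncc2)[O:8][CH2:1]1`, and how far does that number differ from one level of theory to another?

Begin with the bonds. C5-C2 is a new bond, and C1-O8 is a second new bond. These two bonds join the molecules at both ends, and the labels show what else has to change: C2-O8 drops to a single bond, C3-C1 drops to a single bond, C5-C4 drops to a single bond, and C4-C3 rises to a double bond. Now walk round the ring of the product as drawn: C1, C3, C4, C5, C2, O8 and back to C1, six atoms in all. The trifluoromethyl group stays on C3, and C2 keeps its methylene link to the pyridine ring.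

As drawn, from left to right, this step is a hetero-Diels-Alder reaction of a diene with a heterodienophile.

At the saddle point of this step, the reacting atoms form a ring of six atoms, and the shape is endo. That saddle point and the minima on both sides were optimised at B3LYP-D3(BJ)/def2-SVP in the gas phase. Every other level here is a single point on those geometries. Two questions are open. How high does the saddle point lie above the separated molecules? And how far does each other level put it from the value at the geometry's own level?

Unless something else is named, barriers are counted from the separated molecules and given in electronic energy, in the gas phase, at B3LYP-D3(BJ)/def2-SVP.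

For the geometry's own level, the calculation arrives at a barrier that comes to 14.8 kcal/mol above the separated molecules, in electronic energy at B3LYP-D3(BJ)/def2-SVP in the gas phase. The overall step carries a reaction energy of -31.1 kcal/mol between the separate, relaxed molecules of the two sides, in electronic energy at B3LYP-D3(BJ)/def2-SVP in the gas phase.

Take one change at a time, beginning with the basis set. The next level shares its functional with the geometry's own level and has another basis set. Its single points give a barrier that comes to 13.9 kcal/mol above the separated molecules, in electronic energy at B3LYP-D3(BJ)/6-31G(d)//B3LYP-D3(BJ)/def2-SVP in the gas phase. For the overall step they yield a reaction energy of -30.9 kcal/mol between the separate, relaxed molecules of the two sides, in electronic energy at B3LYP-D3(BJ)/6-31G(d)//B3LYP-D3(BJ)/def2-SVP in the gas phase. In electronic energy in the gas phase, the change from B3LYP-D3(BJ)/def2-SVP to B3LYP-D3(BJ)/6-31G(d)//B3LYP-D3(BJ)/def2-SVP moves the barrier, counted from the separated molecules, by 0.9 kcal/mol: the two values count as about the same.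

What if the basis set stays and the functional is another one? That pairing gives a barrier that comes to 12.7 kcal/mol above the separated molecules, in electronic energy at PBE0-D3(BJ)/def2-SVP//B3LYP-D3(BJ)/def2-SVP in the gas phase. The overall step then carries a reaction energy of -39.9 kcal/mol between the separate, relaxed molecules of the two sides, in electronic energy at PBE0-D3(BJ)/def2-SVP//B3LYP-D3(BJ)/def2-SVP in the gas phase. In electronic energy in the gas phase, the change from B3LYP-D3(BJ)/def2-SVP to PBE0-D3(BJ)/def2-SVP//B3LYP-D3(BJ)/def2-SVP lowers the barrier, counted from the separated molecules, by 2.1 kcal/mol.

The last level has both another functional and another basis set. How far does it stand from the geometry's own level? Its single points give a barrier that comes to 21.3 kcal/mol above the separated molecules, in electronic energy at ωB97M-V/def2-TZVP//B3LYP-D3(BJ)/def2-SVP in the gas phase. For the overall step they yield a reaction energy of -31.4 kcal/mol between the separate, relaxed molecules of the two sides, in electronic energy at ωB97M-V/def2-TZVP//B3LYP-D3(BJ)/def2-SVP in the gas phase. In electronic energy in the gas phase, the change from B3LYP-D3(BJ)/def2-SVP to ωB97M-V/def2-TZVP//B3LYP-D3(BJ)/def2-SVP raises the barrier, counted from the separated molecules, by 6.5 kcal/mol.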